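Which groups stand on the reacting atoms? In `CC(C)/[CH:7]=[S+:9]/[O-:5]` C7 carries an isopropyl group and one hydrogen, and a double bond joins it to S9. S9 carries O5, and the drawing puts a formal plus on S9 and a formal minus on O5. In `C/[CH:2]=[CH:1]\C=O` a double bond joins C2 and C1. C2 carries a methyl group and one hydrogen; C1 carries a formyl group and one hydrogen. The carbon chain of this partner runs from the methyl group through C2 and C1 to the aldehyde carbon.

What do the two sides of the arrow demand? The product is `CC(C)[C@H:7]1[S:9][O:5][C@@H:2](C)[C@H:1]1C=O`, a ring of five atoms that runs C7, S9, O5, C2, C1 and back to C7. Two bonds form, C7-C1 and O5-C2, and both close in the same step. C7-S9 drops to a single bond, and C1-C2 drops to a single bond. The link between sulfur and oxygen is a single line on both sides of the arrow. The drawn plus and minus are gone, and the product bears no formal charge.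

Which atom meets which? C7, the carbon of the sulfur partner, bonds to C1, the alkene carbon with the formyl group. O5 bonds to C2, the alkene carbon with the methyl group. S9 takes no new partner: in the product it stands between C7 and O5. The isopropyl, methyl and formyl groups all stay outside the ring, each on its own ring carbon, and the carbon-oxygen double bond of the formyl group is drawn on both sides. C7, C2 and C1 are stereocentres in the product.

What shape does the step pass through? The saddle point is endo, with the formyl group s-trans to the C1-C2 double bond, and at the saddle the reacting atoms form a ring of five atoms.

How high is the barrier of this step? Each number in a solvent rests on single points at the gas-phase geometries, in electronic energy at B3LYP-D3(BJ)/def2-SVP, and is set against the gas phase; the barrier is counted from the complex of the two partners; up to 0.5 kcal/mol counts as about the same. The calculation finds a barrier of 13.1 kcal/mol in the gas phase for this step. With the conductor-like model, acetonitrile raises the barrier by 0.3 kcal/mol; toluene raises it by 0.2 kcal/mol: both count as about the same as in the gas phase. With SMD, acetonitrile lowers the barrier by 0.1 kcal/mol; toluene lowers it by 0.1 kcal/mol: both count as about the same as in the gas phase. Which of the two continuum models is used, the conductor-like one or SMD, moves the barrier by no more than 0.5 kcal/mol for either solvent.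

The charges are IAO charges. The labelled atoms are C7, S9 and O5 of the sulfur partner and C2 and C1 of the alkene, and at them C7-C1 and O5-C2 form and C7-S9 and C1-C2 drop to single bonds. Signs aside, the labelled atoms bear 0.51 e less charge at the transition state than at the reactant end of the path. Take 100 steps computed alike whose labelled atoms bear over 0.10 e less charge, signs aside, at the transition state: acetonitrile in the conductor-like model lowers the barrier in 31 of them, leaves it about the same in 36 and raises it in 33; this step is among the 36 with about the same barrier; in SMD acetonitrile leaves this step's barrier about the same. Oxidised sulfur needs a larger basis than def2-SVP. This step's gas-phase barrier is better taken from ωB97M-V/def2-TZVP, which on the same geometries gives 20.7 kcal/mol.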